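`[CoH:4]<-1(<-[C-:5]#[O+])(<-[CH:1](=[CH2:2]1)CO/N=c1/[nH]cnc2c1ncn2[C@@H]1O[C@@H]([C@H]([C@H]1O)O)CO)(<-[C-]#[O+])<-[C-]#[O+]`

The organic partner is a terminal alkene, C1-C2, held side-on by the cobalt atom Co4; C1 carries a side chain that ends in a purine base bearing a five-membered sugar ring. The step runs as drawn: `[CoH:4]<-1(<-[C-:5]#[O+])(<-[CH:1](=[CH2:2]1)CO/N=c1/[nH]cnc2c1ncn2[C@@H]1O[C@@H]([C@H]([C@H]1O)O)CO)(<-[C-]#[O+])<-[C-]#[O+]>>[Co:4](<-[C-]#[O+])([C@H:1]([CH3:2])CO/N=c1/[nH]cnc2n(cnc21)[C@H]1[C@H](O)[C@H](O)[C@H](O1)CO)(<-[C-]#[O+])<-[C-:5]#[O+]`. Co4 also holds the hydride H4. The ligands of Co4 at the start include three carbon monoxide ligands. What kind of step is this? The step is a hydride shift from cobalt to the end carbon of a bound alkene. C2-H4 forms, and Co4-H4 and Co4-C2 pass into an agostic contact. The drawing omits it, but at the end H4 and C2 are still held by Co4, an agostic contact. A neural network potential named OrbMol v2 gave the energies and geometries; OrbMol v2 approximates ωB97M-V/def2-TZVPD, and a small network taught at this level on similar steps corrected geometries and energies alike. At the start C5 stands opposite H4 on Co4, and at the end it stands beside H4. At the start the alkene lies across the line from Co4 to H4, so its turn is part of the climb.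

The forecaster was given the drawing, the kind of step, the method and a note on the starting form, but no number. The forecaster reasoned that the carbon monoxide at C5 competed with H4 for the same metal orbital, which left Co4-H4 fairly weak and reactive. It judged that the alkene, richly supplied with electrons from the metal where it sat, gave up part of that gain before H4 could slide onto C2, a cost added to an otherwise very easy migration. It expected the oxygen-bearing group on C1 to add some crowding and to draw electrons, and it judged the distant base and sugar of little account unless they made incidental contacts. It expected a modest barrier and an early saddle point, with Co4-H4 only slightly stretched and C2-H4 still long. It reasoned that the end form lost the alkene's side-on hold but gained a carbon-hydrogen bond, and that a contact from the new methyl group, or from a nearby oxygen or nitrogen of the side chain, returned electron density to the metal. It judged the branched alkyl at C1 somewhat crowded yet helped by the adjacent oxygen, and it expected a mildly downhill step.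

What is the barrier? Numbers mean gas-phase electronic energy, counted from the starting minimum. The path requires a climb of 7.1 kcal/mol to the saddle point. The path began from one starting conformer. On the barrier the forecaster named 10.0 kcal/mol, which is 2.9 kcal/mol too high. Where does the path end on this scale? Counted from the start, the final form is 1.2 kcal/mol lower, and the final form faces a barrier that comes to 8.3 kcal/mol for the way back. The guess for the end minus the start, -4.0 kcal/mol, proved 2.8 kcal/mol too low.

How does the geometry move along the path? C2-H4 is 1.65 Å in the transition structure and 1.17 Å at the end. The guess for C2-H4 in the transition structure, 1.70 Å, came out 0.05 Å too long. At the saddle point Co4-H4 stands at 1.50 Å; it is 1.47 Å at the start and 1.75 Å at the end. On Co4-H4 at the saddle point the forecaster named 1.51 Å, which is 0.01 Å too long. At the start Co4-C2 is 2.07 Å, at the saddle point 2.12 Å, at the end 2.21 Å. C1-C2 passes from 1.39 Å at the start to 1.40 Å in the transition structure and to 1.50 Å at the end. At the saddle point Co4-C1 is 2.07 Å, at the end 1.96 Å, and Co4-C5 goes from 1.83 Å at the start to 1.80 Å at the saddle point and to 1.78 Å at the end. The angle Co4-H4-C2 is 84° at the saddle point.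

All three points were calculated with paired spins, as a singlet. Zero-point energy is missing from the electronic energies, and a hydrogen moves in this step. Forms with the ligands rearranged were not computed. No other reactive group of the molecule was tried. The other steps of the cycle were not calculated. The drawing fixed which carbon ends on cobalt, and the calculation did not choose it.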